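Look first at what sits on the reacting atoms. In `C=CC[N+:4](=[CH2:1])[O-:9]` the carbon C1 is a bare methylene end, doubly bonded to N4, and N4 carries the allyl group and the negatively charged oxygen O9. In `NC(=O)[CH:2]=[CH2:3]` the alkene carbon C2 bears the carboxamide group, while C3 is a plain methylene end. What has to happen? C1-C2 forms and O9-C3 forms, and the product `C=CC[N:4]1[CH2:1][C@H:2](C(N)=O)[CH2:3][O:9]1` is a five-membered ring that has the carboxamide group on C2.

How high would you put the climb from the drawings alone? The forecaster reasoned that the amide group should bring down the empty orbital of the alkene and so help the barrier. It thought that a carboxamide would help to a weaker degree than an ester or a nitrile. The forecaster judged that additions of a nitrone with no substituent on its carbon should be fairly easy. For the reaction energy, the forecaster argued that two sigma bonds would replace two pi bonds in an unstressed ring, so that much energy should be released. It expected a small loss from cutting the amide off from its conjugated alkene.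

Now you need a convention before any energy is quoted: unless something else is named, an energy here is an electronic energy at ωB97M-V/def2-TZVP on geometries from B3LYP-D3(BJ)/def2-SVP in the gas phase, and a barrier is counted from the separated molecules. The saddle point, exo and with the amide carbonyl group s-trans to the reacting C2-C3 double bond, then stands at a barrier of 8.6 kcal/mol in electronic energy above the separated molecules at ωB97M-V/def2-TZVP//B3LYP-D3(BJ)/def2-SVP in the gas phase. On that number, the blind forecast of 13.5 kcal/mol for the barrier in electronic energy above the separated molecules at ωB97M-V/def2-TZVP//B3LYP-D3(BJ)/def2-SVP in the gas phase lies 4.9 kcal/mol over the calculated value. The product side comes out with a reaction energy of -35.8 kcal/mol in electronic energy between the separate, relaxed molecules of the two sides at ωB97M-V/def2-TZVP//B3LYP-D3(BJ)/def2-SVP in the gas phase. The blind forecast of -31.0 kcal/mol for the reaction energy in electronic energy between the separate, relaxed molecules of the two sides at ωB97M-V/def2-TZVP//B3LYP-D3(BJ)/def2-SVP in the gas phase lies 4.8 kcal/mol over the calculated value.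

Is that the only barrier you can quote for this saddle point? No, so walk through the kinds of energy with me. Begin with the vibrations at rest: going from electronic energy to electronic energy with zero-point energy at B3LYP-D3(BJ)/def2-SVP in the gas phase raises the barrier, counted from the separated molecules, by 1.7 kcal/mol. That leaves you with a barrier of 10.3 kcal/mol in electronic energy with zero-point energy above the separated molecules at ωB97M-V/def2-TZVP//B3LYP-D3(BJ)/def2-SVP in the gas phase. The enthalpy of activation is the difference in heat content between the saddle point and the starting molecules, thermal terms included. Here the calculation gives a barrier of 9.6 kcal/mol in enthalpy above the separated molecules at ωB97M-V/def2-TZVP//B3LYP-D3(BJ)/def2-SVP in the gas phase. What does the step to free energy do? In its harmonic form, going from electronic energy to free energy (harmonic, 1 atm) at B3LYP-D3(BJ)/def2-SVP in the gas phase raises the barrier, counted from the separated molecules, by 14.3 kcal/mol. You then read a barrier of 22.9 kcal/mol in free energy (harmonic, 1 atm) above the separated molecules at ωB97M-V/def2-TZVP//B3LYP-D3(BJ)/def2-SVP in the gas phase. Change only the standard state and you have a barrier of 21.0 kcal/mol in free energy (harmonic, 1 M) above the separated molecules at ωB97M-V/def2-TZVP//B3LYP-D3(BJ)/def2-SVP in the gas phase. Finally, treat the low modes differently, and the same saddle point carries a barrier of 23.7 kcal/mol in free energy (low modes after Grimme, 1 atm) above the separated molecules at ωB97M-V/def2-TZVP//B3LYP-D3(BJ)/def2-SVP in the gas phase.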